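`[BH3-:6][NH3+:8].CC[C:7](C(F)(F)F)=[O:5]`

Four bonds go on the board: H8-O5 and H6-C7 have to form, H8-N8 and B6-H6 have to break, and the whole change reads `[BH3-:6][NH3+:8].CC[C:7](C(F)(F)F)=[O:5]>>[BH2:6][NH2:8].CC[C@@H:7](C(F)(F)F)[OH:5]`. As drawn, from left to right, this step is a transfer of two hydrogens from an amine borane to a carbonyl group.

Let us read the left side slowly. The amine borane `[BH3-:6][NH3+:8]` carries three hydrogens on boron and three on nitrogen, and B6 is bonded to N8. Formal charges stand on both atoms: minus on B6, plus on N8. Of those six hydrogens we follow H6 on B6 and H8 on N8. The carbonyl partner `CC[C:7](=[O:5])C(F)(F)F` has C7 doubly bonded to O5, and C7 also carries an ethyl group and a trifluoromethyl group.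

On the right side we find the alcohol `CC[C@H:7]([OH:5])C(F)(F)F`, with the former H6 bonded to C7 and the former H8 bonded to O5, and C7-O5 drops to a single bond. Beside it stands `[BH2:6][NH2:8]`, with two hydrogens on B6 and two on N8. So H6 travels from B6 to C7, and H8 travels from N8 to O5.

The drawing tells us where the atoms end up. What we want now is the path between the two sides, from the reactant end to the product end.

Two notes go in the corner of the board. On the bonds, the bond orders are of Wiberg's kind, in the IAO basis. On the energies, barriers are counted from the complex of the two partners; unless something else is named they are given in electronic energy, in the gas phase, at B3LYP-D3(BJ)/def2-SVP.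

We keep our eyes on H8 and H6 and the four bonds around them. At 24% of the stretch of the path in which the bonds change the electronic energy at B3LYP-D3(BJ)/def2-SVP in the gas phase is 4.8 kcal/mol above the complex of the two partners, with H8-O5 at 1.63 Å (bond order 0.12), H6-C7 at 1.75 Å (0.15), H8-N8 at 1.05 Å (0.77), B6-H6 at 1.25 Å (0.78).

Where on the path does the transition state lie? The transition state lies at 44% of the stretch of the path in which the bonds change. The climb to that point comes out in the calculation as a barrier of 6.6 kcal/mol in electronic energy above the complex of the two partners at B3LYP-D3(BJ)/def2-SVP in the gas phase. Beside it we write a barrier of 10.3 kcal/mol in electronic energy above the complex of the two partners at ωB97M-V/def2-TZVP//B3LYP-D3(BJ)/def2-SVP in the gas phase.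

How far have the four bonds come at that saddle point, going by their bond orders? The four forming and breaking bonds have made 35% of their change in bond order at the transition state, on average: by that measure (under 40% early, over 60% late) it is early; where it lies on the way, in per cent of the stretch, is another measure.

Now H8 and its two bonds. How do H8-O5 and H8-N8 stand against each other at the transition state? At the transition state, H8-O5 and H8-N8 are about equally far along. Do they change together along the path, or one after the other? Along the path H8-O5 and H8-N8 change together. And B6-H6 against H8-N8 at the transition state? At the transition state, H8-N8 is less advanced than B6-H6. Along the path the bonds change in one stage.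

We now turn to O5 and C7, the two atoms that receive H8 and H6. At 74% of the stretch of the path in which the bonds change the electronic energy at B3LYP-D3(BJ)/def2-SVP in the gas phase is 9.7 kcal/mol below the complex of the two partners, with H8-O5 at 0.99 Å (bond order 0.74), H6-C7 at 1.12 Å (0.80), H8-N8 at 1.69 Å (0.13), B6-H6 at 1.67 Å (0.13).

The point at 74% of that stretch is not the path's end: its energy stands 12.3 kcal/mol above the minimum at the product end of the path. The calculation gives a reaction energy of -22.0 kcal/mol in electronic energy between the minima at the two ends of the path at B3LYP-D3(BJ)/def2-SVP in the gas phase.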